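`CC(=O)C[S:6]C.C=CC[CH2:4][Cl:1]`

At the board we have two bonds to talk about, S6-C4 and C4-Cl1, and the whole change is drawn in `CC(=O)C[S:6]C.C=CC[CH2:4][Cl:1]>>C=CC[CH2:4][S@@+:6](C)CC(C)=O.[Cl-:1]`. S6 carries a methyl group and a methylene that leads on to a ketone carbonyl. C4 is the saturated end of a four-carbon chain with a terminal alkene at its far end, and it holds Cl1. Read from left to right, S6-C4 forms and C4-Cl1 breaks in the same step. S6 ends with three carbon neighbours and a positive charge, and Cl1 leaves as chloride. The step drawn here, read from left to right, is a bimolecular alkylation of a sulfide by an alkyl halide to a sulfonium salt.

What do we want to ask of this saddle point? How high does it stand? Above what do we count it? And when we keep the geometries and change the method, how does the number move?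

We fix our convention here: unless something else is named, an energy here is an electronic energy at ωB97M-V/def2-TZVP on geometries from B3LYP-D3(BJ)/ma-def2-SVP (with p functions on hydrogen) in a conductor-like polarizable continuum model of acetonitrile, and a barrier is counted from the separated molecules; the geometries were optimised in that medium too. For our step we find a 23.8 kcal/mol barrier in electronic energy above the separated molecules at ωB97M-V/def2-TZVP//B3LYP-D3(BJ)/ma-def2-SVP (with p functions on hydrogen) in a conductor-like polarizable continuum model of acetonitrile.

The two molecules can also sit together at the reactant end of the path, as a complex, and that minimum is a starting point of its own. Beside our opening figure we write a 26.1 kcal/mol barrier in electronic energy above the complex of the two partners at ωB97M-V/def2-TZVP//B3LYP-D3(BJ)/ma-def2-SVP (with p functions on hydrogen) in a conductor-like polarizable continuum model of acetonitrile. The saddle point is the same in both; the zero is what we changed.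

How far apart do the two zeros lie on the level where the geometries were optimised? Counted from the complex of the two partners the barrier in electronic energy at B3LYP-D3(BJ)/ma-def2-SVP (with p functions on hydrogen) in a conductor-like polarizable continuum model of acetonitrile is 3.2 kcal/mol higher than counted from the separated molecules. One caution: in a basis of this size each partner borrows the other's basis functions once the two are close, which lowers the complex and the transition state by a few kcal/mol against the separated molecules (basis-set superposition).

Now we leave the zero alone and turn to the method, with every structure kept as it is. Across the four methods, the barrier in electronic energy above the separated molecules in a conductor-like polarizable continuum model of acetonitrile, always with the saddle point and the minima on both sides as optimised at B3LYP-D3(BJ)/ma-def2-SVP (with p functions on hydrogen), comes to 14.9 kcal/mol at B3LYP-D3(BJ)/ma-def2-SVP (with p functions on hydrogen), 17.4 kcal/mol at B3LYP-D3(BJ)/def2-TZVP, 21.0 kcal/mol at PBE0-D3(BJ)/def2-TZVP and 23.8 kcal/mol at ωB97M-V/def2-TZVP.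

Where does the step lead? We take the two ends of the path. We get a reaction energy in electronic energy between the minima at the two ends of the path at ωB97M-V/def2-TZVP//B3LYP-D3(BJ)/ma-def2-SVP (with p functions on hydrogen) in a conductor-like polarizable continuum model of acetonitrile that comes to -0.4 kcal/mol. We also get a reaction energy in electronic energy between the minima at the two ends of the path at B3LYP-D3(BJ)/ma-def2-SVP (with p functions on hydrogen) in a conductor-like polarizable continuum model of acetonitrile that comes to -4.4 kcal/mol.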